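`C[C:8]#[N+:5][N-:3]/[C:4](C)=[N:1]/c1cccc(C#N)c1`

Exam question: in the step drawn below, at what distance between C8 and N1 does the transition state lie, and how high is its barrier?

Answer: the step as drawn is `C[C:8]#[N+:5][N-:3]/[C:4](C)=[N:1]/c1cccc(C#N)c1>>C[c:8]1[n:5][n:3][c:4](C)[n:1]1-c1cccc(C#N)c1`. As drawn, from left to right, this step is a ring closure of an N-imidoyl nitrile imine to a 4H-1,2,4-triazole.

Start with the reactant. C8 carries a methyl group and is triply bonded to N5, which bears the formal positive charge. N3 bears the formal negative charge and is joined to C4. C4 carries the other methyl group and is doubly bonded to N1, and N1 carries the phenyl ring with its cyano group. The one bond that forms is C8-N1, so a five-membered ring of C8, N5, N3, C4 and N1 closes. In the drawn product, C8-N5 drops to a double bond, C4-N1 drops to a single bond and N3-C4 rises to a double bond.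

Three questions are open. Does charge shift on the two atoms that meet? How long is the new bond at the saddle point? How far have the neighbouring bonds moved there?

For what follows, bond orders are Wiberg bond orders in the IAO basis and charges are IAO charges. The reactant has 0.11 e on C8 at the reactant end of the path and -0.37 e on N1. The saddle point has 0.17 e on C8 at the transition state and -0.35 e on N1.

The optimised saddle point, with a single imaginary frequency of 205i cm-1, has C8-N1 measuring 2.45 Å at the transition state. The finished ring has C8-N1 measuring 1.39 Å at the product end of the path. Bonding at the saddle point comes out as C8-N1 with a bond order of 0.18 at the transition state, N3-C4 with a bond order of 1.23 and C4-N1 with a bond order of 1.60. C8-N1 has made 11% of its change in bond order, and the transition state is early.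

How high is the climb to this point? Here energies are given in electronic energy at B3LYP-D3(BJ)/def2-SVP in the gas phase, unless something else is named, and a barrier is counted from the minimum at the reactant end of the path. The calculation gives a barrier of 5.5 kcal/mol in electronic energy above the minimum at the reactant end of the path at B3LYP-D3(BJ)/def2-SVP in the gas phase. And with a continuum model around the molecule? Going from the gas phase to the SMD (solvation model based on density) continuum model of acetonitrile at B3LYP-D3(BJ)/def2-SVP, in electronic energy, moves the barrier, counted from the reactant at its lowest located minimum, by 0.8 kcal/mol, which counts as about the same.

Where does the step end? The ring closure comes with a -48.4 kcal/mol reaction energy in electronic energy between the minima at the two ends of the path at B3LYP-D3(BJ)/def2-SVP in the gas phase. This step's reaction energy is better taken from ωB97M-V/def2-TZVP, which on the same geometries gives -55.4 kcal/mol.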